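In `C[C:3]#[CH:9].CC(C)C[S:7][OH:1]>>CC(C)C[S@@:7]([C:3](C)=[CH2:9])=[O:1]`, a methyl group sits on C3 of the triple bond of propyne, and C9 at the other end of that bond carries a single hydrogen. The second reactant is a sulfenic acid: S7 bears an isobutyl group through its methylene carbon and is singly bonded to O1, which carries H1. The branching carbon of the isobutyl group, with its two methyl groups, stands one atom away from the sulfur. In the one step drawn, O1-H1 breaks, C9-H1 forms at the terminal carbon, and C3-S7 forms at the carbon that bears the methyl group. C9-C3 drops to a double bond. In the product, C3 bears the sulfur, C9 bears two hydrogens, and O1 is drawn doubly bonded to S7, a sulfoxide centre.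

A card (the numbers of one class's reactions, counted together) of this reaction's class rests on 38 reactions that we have computed ourselves; each is, as drawn, a syn addition of a sulfenic acid to an alkyne over five centres, giving the vinyl sulfoxide; these reactions all pair ethyne or a terminal alkyne with methanesulfenic acid or another sulfenic acid; each holds 5 to 9 non-hydrogen atoms in all. From one of the card's reactions to the next the group on the triple bond and the group on the sulfur of a sulfenic acid change. Measured from the separated molecules, every barrier here is an electronic energy at ωB97M-V/def2-TZVP//B3LYP-D3(BJ)/def2-SVP in the gas phase. The card's barriers have a median of 13.2 kcal/mol; eight of ten lie between 8.6 kcal/mol and 15.7 kcal/mol. For a member left out, the estimate by the others' median lies 1.9 kcal/mol from its calculated barrier on the mean; it comes within two kcal/mol for 61% of the members. The card's estimate for this reaction, made without it, comes to 13.1 kcal/mol. Computed for this reaction itself, the barrier is 13.8 kcal/mol. This reaction's barrier falls inside the span of eight of ten of the card's barriers. The estimate is 0.7 kcal/mol too low; this miss is smaller than the card's mean error, 1.9 kcal/mol. At the saddle point, in eight of ten of the card's reactions C9-H1 measures between 1.43 Å and 1.59 Å; the card's estimate is 1.46 Å, the calculated length 1.44 Å; in eight of ten of the card's reactions C3-S7 measures between 2.32 Å and 2.42 Å; the card's estimate is 2.38 Å, the calculated length 2.39 Å; in eight of ten of the card's reactions O1-H1 measures between 1.08 Å and 1.17 Å; the card's estimate is 1.15 Å, the calculated length 1.17 Å.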